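Look at `C=[C:5](C[O:3][CH:7]=O)[NH:8]N` and see what sits around the reacting atoms. C5 is the inner carbon of a terminal double bond. It carries N8, an amine nitrogen with one hydrogen and a further amino group on it. C5 also carries a methylene group, and that methylene group is bonded to O3. O3 in turn holds C7, the carbon of a formyl group. So you have a formate ester on one arm of C5 and a hydrazine unit on the other.

What has to happen to reach `C=[C:5]1C[O:3]1` and `N[NH:8][CH:7]=O`? Read the products. N8-C7 forms and C5-O3 forms, while C7-O3 breaks and N8-C5 breaks. The formyl group passes from oxygen to nitrogen, and O3 closes a three-membered ring with C5 and the methylene carbon, with the double bond left outside that ring. At the saddle point the reacting atoms N8, C7, O3 and C5 form a ring of four atoms.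

Now you need an energy, and an energy needs a convention: the level is B3LYP-D3(BJ)/def2-SVP in the gas phase and the energies are given in electronic energy, unless something else is named; a barrier is counted from the minimum at the reactant end of the path. The saddle point and the minima on both sides were optimised there, and every other level is a single point on those structures.

Two things are open. What does each change of level do to the barrier? And how high is the barrier itself at each one?

Take the dispersion term to begin with: at B3LYP-D3(BJ)/def2-SVP, in electronic energy, the D3(BJ) dispersion term moves the barrier, counted from the minimum at the reactant end of the path, by 0.8 kcal/mol, which counts as about the same. Next you change to another level with another basis set: in electronic energy in the gas phase, the change from B3LYP-D3(BJ)/def2-SVP to M06-2X/def2-TZVP//B3LYP-D3(BJ)/def2-SVP moves the barrier, counted from the minimum at the reactant end of the path, by 0.9 kcal/mol, which counts as about the same. Then comes the remaining one: in electronic energy in the gas phase, the change from B3LYP-D3(BJ)/def2-SVP to ωB97M-V/def2-TZVP//B3LYP-D3(BJ)/def2-SVP lowers the barrier, counted from the minimum at the reactant end of the path, by 1.9 kcal/mol.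

How high, then, is the climb to this four-atom exchange? Here the same order of levels is kept. For the geometry's own level the calculation finds a barrier of 87.2 kcal/mol in electronic energy above the minimum at the reactant end of the path at B3LYP-D3(BJ)/def2-SVP in the gas phase. Leaving the dispersion term out, you get a barrier of 88.1 kcal/mol in electronic energy above the minimum at the reactant end of the path at B3LYP/def2-SVP//B3LYP-D3(BJ)/def2-SVP in the gas phase. The single points then yield a barrier of 86.4 kcal/mol in electronic energy above the minimum at the reactant end of the path at M06-2X/def2-TZVP//B3LYP-D3(BJ)/def2-SVP in the gas phase. For the remaining level the computed value is a barrier of 85.3 kcal/mol in electronic energy above the minimum at the reactant end of the path at ωB97M-V/def2-TZVP//B3LYP-D3(BJ)/def2-SVP in the gas phase.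

And where do the products lie against the starting ester? The path's two ends are separated by a 34.1 kcal/mol reaction energy in electronic energy between the minima at the two ends of the path at B3LYP-D3(BJ)/def2-SVP in the gas phase. Leaving the dispersion term out, you find a 32.3 kcal/mol reaction energy in electronic energy between the minima at the two ends of the path at B3LYP/def2-SVP//B3LYP-D3(BJ)/def2-SVP in the gas phase. The next single points come to a 30.9 kcal/mol reaction energy in electronic energy between the minima at the two ends of the path at M06-2X/def2-TZVP//B3LYP-D3(BJ)/def2-SVP in the gas phase. The series closes with a 31.3 kcal/mol reaction energy in electronic energy between the minima at the two ends of the path at ωB97M-V/def2-TZVP//B3LYP-D3(BJ)/def2-SVP in the gas phase.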